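The question is which bonds between the labelled atoms have to be made and broken in `CCC[C:6]1=[C:5](C(=O)OC)[C:9](=[O:7])[C:8](=[O:3])[N:1]1C>>CCC/[C:6]([C:5](C(=O)OC)=[C:9]=[O:7])=[N:1]\C.[C-:8]#[O+:3]`, and what sits at those atoms. The step drawn here, read from left to right, is a loss of carbon monoxide from a pyrrole-2,3-dione to an imidoylketene. N1-C8 and C8-C9 are the two bonds that break, and every other change as drawn is one of bond order between atoms already bonded. The reactant is a five-membered ring of N1, C6, C5, C9 and C8. N1 carries a methyl group and is bonded to C6 and C8. C6 carries a propyl chain and is doubly bonded to C5. C5 carries the methyl ester group through its carbonyl carbon and is singly bonded to C9. C9 bears O7 as a ketone carbonyl, and C8 bears O3 as an amide carbonyl on N1. C8 is the atom common to both breaking bonds, and its departure with O3 opens the ring. The departing fragment is carbon monoxide, drawn with a formal negative charge on C8 and a formal positive charge on O3, and C8-O3 rises to a triple bond. In the open-chain product, N1-C6 rises to a double bond and is the imine unit. C5-C6 drops to a single bond. C9-C5 rises to a double bond, and C9 is doubly bonded to both C5 and O7 in the ketene unit. The structures are the gas-phase ones throughout, and a solvent model is laid on them in single-point calculations; every barrier is taken from the reactant at its lowest located minimum; all barriers rest on electronic energies from B3LYP-D3(BJ)/def2-SVP. For this step the calculation gives a barrier of 48.4 kcal/mol in the gas phase and of 55.1 kcal/mol in a conductor-like polarizable continuum model of acetonitrile; that makes a shift of +6.7 kcal/mol. In the class as counted, 245 steps, the shift of the barrier has +5.1 kcal/mol as its median and +4.0 kcal/mol to +6.0 kcal/mol as the span of eight in ten; this step, itself counted, lies above that span. Should a further step of the class come up, the barrier in the conductor-like model of acetonitrile is estimated as the one in the gas phase plus 5.1 kcal/mol; that estimate has a margin of 1.1 kcal/mol (so far does the span reach from its median); the margin speaks of the shift alone and leaves open whether the continuum model is right. Taking this step as the case, 48.4 kcal/mol plus 5.1 kcal/mol is 53.5 kcal/mol, while the conductor-like model of acetonitrile gives 55.1 kcal/mol, so that 1.6 kcal/mol lies between the two, outside the margin; with nothing added the gap would be 6.7 kcal/mol.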